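A: In `C[C:3](C)(C=O)[C:6](=[O:7])[N-:4][Br:9]>>C[C:3](C)(C=O)[N:4]=[C:6]=[O:7].[Br-:9]`, C3-N4 forms, C3-C6 breaks and N4-Br9 breaks. As drawn, from left to right, this step is a Hofmann rearrangement of an N-haloamide anion to an isocyanate and a halide ion.

B: What sits on those atoms?

A: C3 bears two methyl groups and a formyl group, and it keeps all three on both sides of the arrow. C6 is a carbonyl carbon, bonded to O7. N4 carries the formal negative charge and Br9. On the product side C3 is bonded to N4, C6-N4 rises to a double bond, and Br9 has left as bromide.

B: Are these separate events along the path, or one passage? And which changes first, N4-Br9 or C3-N4?

A: The path has a single stage, and along the path N4-Br9 changes before C3-N4.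

B: What does the saddle point look like?

A: It has a single imaginary frequency of 443i cm-1, and the calculation locates C3-N4 at 2.19 Å and C3-C6 at 1.86 Å and N4-Br9 at 2.50 Å at the transition state. For reference, the optimised structures have C3-C6 measuring 1.57 Å and N4-Br9 measuring 1.95 Å at the reactant end of the path, and C3-N4 measuring 1.45 Å at the product end of the path.

B: How far has each bond come there?

A: The charges are IAO charges and the bond orders are of Wiberg's kind, in the IAO basis, at B3LYP-D3(BJ)/ma-def2-SVP (with p functions on hydrogen). N4-Br9 has covered 61% of the way to its product bond order at the transition state; C3-C6 has covered 48% of the way to its product bond order; C3-N4 has covered 20% of the way to its product bond order. The three forming and breaking bonds have made 43% of their change in bond order on average, and the transition state is central.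

B: What remains of the two bonds that break?

A: The bond order of C3-C6 at the transition state, 0.45, is larger than that of N4-Br9, 0.35.

B: And what do C6-N4 and C6-O7 look like at that point?

A: The saddle point carries a bond order of 1.77 for C6-N4 at the transition state and a bond order of 1.65 for C6-O7.

B: Where does the charge go as the bromine departs?

A: The calculation sets a charge of -0.09 e on Br9 at the reactant end of the path beside a charge of -0.65 e on Br9 at the transition state. For the nitrogen, a charge of -0.56 e on N4 at the reactant end of the path stands beside a charge of -0.37 e on N4 at the transition state.

B: How high is the climb to that point?

A: Unless something else is named, an energy here is a free energy (harmonic, 1 atm) at ωB97M-V/def2-TZVP on geometries from B3LYP-D3(BJ)/ma-def2-SVP (with p functions on hydrogen) in a conductor-like polarizable continuum model of water and a barrier is counted from the minimum at the reactant end of the path; the geometries were optimised in that medium too. The calculation finds a barrier that comes to 17.6 kcal/mol above the minimum at the reactant end of the path, in free energy (harmonic, 1 atm) at ωB97M-V/def2-TZVP//B3LYP-D3(BJ)/ma-def2-SVP (with p functions on hydrogen) in a conductor-like polarizable continuum model of water.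

B: And where does the step end?

A: It ends with a reaction energy of -41.4 kcal/mol between the minima at the two ends of the path, in free energy (harmonic, 1 atm) at ωB97M-V/def2-TZVP//B3LYP-D3(BJ)/ma-def2-SVP (with p functions on hydrogen) in a conductor-like polarizable continuum model of water.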